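`FC(F)(F)[C:4]#[C:1][CH2:5][O:8][S:9]Cc1ccccc1`

A trifluoromethyl group sits on C4 and a benzyl group sits on S9 in the step `FC(F)(F)[C:4]#[C:1][CH2:5][O:8][S:9]Cc1ccccc1>>FC(F)(F)[C:4](=[C:1]=[CH2:5])[S@:9](Cc1ccccc1)=[O:8]`. The step drawn here, read from left to right, is a [2,3]-sigmatropic rearrangement of a propargylic sulfenate to an allenyl sulfoxide.

What is the molecule on the left? It is a sulfenate built as one open chain: the trifluoromethyl group, the alkyne carbons C4 and C1, the methylene carbon C5, then O8, then S9, which ends in the benzyl group. C1 bears C5 and carries no hydrogen. O8 has two neighbours, C5 and S9, both joined by single bonds. S9 also has two neighbours, O8 and the methylene carbon of the benzyl group.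

What is the molecule on the right? It is an allenyl sulfoxide. C4, C1 and C5 make up the allene, with C1 at its centre and C5 as a methylene end. C4 bears the trifluoromethyl group and S9. S9 has three neighbours, C4, O8 and the benzyl carbon, and the drawing gives this sulfur a defined configuration.

Which bonds are new, and which are gone? C4-S9 forms, a new bond between the alkyne carbon and sulfur. C5-O8 breaks, and the methylene carbon has no oxygen on the product side.

How do the remaining bonds among these atoms differ as drawn? C1-C5 rises to a double bond. O8-S9 rises to a double bond. C4-C1 is triple on the left and double on the right.

Which atoms make up the ring at the transition state? C4, C1, C5, O8 and S9 form a ring of five atoms.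

The two levels differ in how the energy is computed, not in the structures: the geometries are those of B3LYP-D3(BJ)/def2-SVP; a reaction energy is the difference between the reactant and the product, each at its lowest located minimum; all energies are electronic energies in the gas phase. For this step the calculation gives a reaction energy of -1.1 kcal/mol at B3LYP-D3(BJ)/def2-SVP and of -11.6 kcal/mol at B3LYP-D3(BJ)/def2-TZVP; the shift is -10.5 kcal/mol. Over 89 counted steps of this class, shifts run from -12.8 kcal/mol to -11.3 kcal/mol in eight cases of ten, with a median of -11.8 kcal/mol; among those counted, this step lies over that span. With a further step of this class in hand, its reaction energy at B3LYP-D3(BJ)/def2-SVP less 11.8 kcal/mol stands for the one at B3LYP-D3(BJ)/def2-TZVP, allowing 1.0 kcal/mol, as far as that span reaches from the median; it is the shift's spread that the margin measures: how near either level comes to the true value is another matter. This step by the rule: -1.1 kcal/mol less 11.8 kcal/mol comes to -12.9 kcal/mol; at B3LYP-D3(BJ)/def2-TZVP the calculation gives -11.6 kcal/mol; the two values lie 1.3 kcal/mol apart, outside the margin.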